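What could the forecaster see? The drawn structures, the bonds that change, and what was asked. No energy, no length, no bond order. I start from the same place.

The reactant is `CC(C)[C:5](/[CH:2]=[CH:7]\[CH:4]=[CH2:1])=[O:9]`. I walk the chain: O9, C5, C2, C7, C4, C1. C5 carries the isopropyl group. C1 is the methylene end. The product is `CC(C)[C:5]1=[CH:2][CH:7]=[CH:4][CH2:1][O:9]1`, a six-membered ring with the oxygen in it. One new bond is needed, and C1-O9 forms. Nothing breaks. The double bonds move along by one place. C1-C4 drops to a single bond. C7-C2 drops to a single bond, and so does C5-O9. C4-C7 rises to a double bond, and C2-C5 rises to a double bond. That is all the drawing tells me.

Now the forecaster's line of thought. The forecaster reasoned that this is a pericyclic ring closure whose main demand is geometric. It reasoned that the chain would have to coil until the oxygen and the methylene carbon meet. The forecaster judged that the cis double bond in the middle of the chain should make this coil reachable. To the forecaster the isopropyl group was close to a spectator. For the new contact it expected something long but clearly bonding. The forecaster thought oxygen, being smaller than carbon, should pull this contact in somewhat compared with an all-carbon closure. The forecaster argued that the bonds given up and the bonds won should roughly cancel, so it expected a saddle point midway between the coiled chain and the ring. On the barrier, the forecaster assumed that such a closure onto oxygen should be easier than the all-carbon case, and it guessed its value on that ground.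

I turn to the calculation, geometry first. The optimised saddle point has C1-O9 measuring 1.97 Å at the transition state, and the ring ends with C1-O9 measuring 1.43 Å at the product end of the path. On that length, the blind forecast of 2.05 Å for C1-O9 at the transition state was 0.08 Å too long, which counts as a hit.

How far has the bonding come? One convention before I go on: the charges are IAO charges and the bond orders are of Wiberg's kind, in the IAO basis, at B3LYP-D3(BJ)/def2-SVP. The new contact carries a bond order of 0.38 for C1-O9 at the transition state. Around the chain I find a bond order of 1.43 for C1-C4, a bond order of 1.41 for C4-C7 and a bond order of 1.43 for C7-C2. At the carbonyl end stand a bond order of 1.28 for C2-C5 and a bond order of 1.52 for C5-O9. As a share, C1-O9 has made 38% of its change in bond order. Where does that place the saddle point? The blind forecast that the transition state would be central does not hold: this is an early transition state.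

Only the energy is left. The convention: unless something else is named, an energy here is an electronic energy at ωB97M-V/def2-TZVP on geometries from B3LYP-D3(BJ)/def2-SVP in the gas phase, and a barrier is counted from the minimum at the reactant end of the path. The climb comes out as a barrier in electronic energy above the minimum at the reactant end of the path at ωB97M-V/def2-TZVP//B3LYP-D3(BJ)/def2-SVP in the gas phase that comes to 16.8 kcal/mol. The blind forecast of 25.0 kcal/mol for the barrier in electronic energy above the minimum at the reactant end of the path at ωB97M-V/def2-TZVP//B3LYP-D3(BJ)/def2-SVP in the gas phase was 8.2 kcal/mol too high.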